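A: Take `C[C:7](OC[CH:2]=[O:6])([OH:1])[CH:3]=O` as drawn. C7 carries four different things: a methyl group, the hydroxyl oxygen O1 with its hydrogen H1, an ether oxygen, and the formyl carbon C3.
B: And the ether oxygen leads where?
A: Through one methylene group to a second aldehyde, C2 with its oxygen O6. The product is `C[C:7](OC[CH:2]([OH:6])[CH:3]=O)=[O:1]`. There the formyl carbon C3 sits on C2, the former H1 sits on O6, and C7 has become the carbonyl carbon of an acetate ester.
B: Then list the bonds for me.
A: C2-C3 forms and O6-H1 forms. C7-C3 breaks and O1-H1 breaks. C7-O1 rises to a double bond, and C2-O6 drops to a single bond.
B: So a formyl group leaves one carbon for another while the hydroxyl hydrogen crosses to the aldehyde oxygen. What do the reacting atoms look like at the saddle point?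
A: They form a ring of six atoms there: C7, O1, H1, O6, C2 and C3.
B: Two questions, then. How high is the barrier of such a step, and how does the number differ from one level of theory to another?
A: The convention comes ahead of any number: energies are given in electronic energy at B3LYP-D3(BJ)/def2-SVP in the gas phase, unless something else is named, and a barrier is counted from the minimum at the reactant end of the path. The saddle point and the minima on both sides were optimised at that level, and every other level is a single point on those structures.
B: Start with the geometry's own level.
A: For the climb, the calculation finds a barrier of 44.9 kcal/mol in electronic energy above the minimum at the reactant end of the path at B3LYP-D3(BJ)/def2-SVP in the gas phase. The other end of the path lies at a reaction energy in electronic energy between the minima at the two ends of the path at B3LYP-D3(BJ)/def2-SVP in the gas phase that comes to -20.0 kcal/mol.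
B: What remains when the dispersion correction is left out?
A: Then the step has a barrier of 45.9 kcal/mol in electronic energy above the minimum at the reactant end of the path at B3LYP/def2-SVP//B3LYP-D3(BJ)/def2-SVP in the gas phase. Put as a shift, at B3LYP-D3(BJ)/def2-SVP, in electronic energy, the D3(BJ) dispersion term moves the barrier, counted from the minimum at the reactant end of the path, by 0.9 kcal/mol, which counts as about the same.
B: What comes out at the next level in line?
A: The single points yield a barrier of 50.1 kcal/mol in electronic energy above the minimum at the reactant end of the path at M06-2X/def2-TZVP//B3LYP-D3(BJ)/def2-SVP in the gas phase. Against the geometry's own level, going from B3LYP-D3(BJ)/def2-SVP to M06-2X/def2-TZVP//B3LYP-D3(BJ)/def2-SVP, in electronic energy in the gas phase, raises the barrier, counted from the minimum at the reactant end of the path, by 5.1 kcal/mol. The same single points give a reaction energy in electronic energy between the minima at the two ends of the path at M06-2X/def2-TZVP//B3LYP-D3(BJ)/def2-SVP in the gas phase that comes to -20.2 kcal/mol.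
B: And the remaining level, to close the series?
A: Computed on the same structures is a barrier of 50.4 kcal/mol in electronic energy above the minimum at the reactant end of the path at ωB97M-V/def2-TZVP//B3LYP-D3(BJ)/def2-SVP in the gas phase. As for the shift, going from B3LYP-D3(BJ)/def2-SVP to ωB97M-V/def2-TZVP//B3LYP-D3(BJ)/def2-SVP, in electronic energy in the gas phase, raises the barrier, counted from the minimum at the reactant end of the path, by 5.5 kcal/mol.
B: What of the reaction energy there?
A: For the two minima one obtains a reaction energy in electronic energy between the minima at the two ends of the path at ωB97M-V/def2-TZVP//B3LYP-D3(BJ)/def2-SVP in the gas phase that comes to -20.1 kcal/mol.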